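`C/[CH:8]=[CH:1]/[N-:5][N+:6]#[C:7]C1CC1`

Study notes, structures before anything else. On the left the chain runs from a methyl group through C8 and C1 to N5, then N6, then C7. The methyl group sits on C8, which is doubly bonded to C1. C1 carries one hydrogen and is joined to N5, the atom with the formal minus charge. Next door, N6 bears the formal plus charge and is triply bonded to C7. C7 carries the cyclopropyl group, a three-membered ring that stands as drawn on both sides. So the two atoms that meet, C7 and C8, each bear one carbon substituent, and C8 also holds a hydrogen.

Here is the step: `C/[CH:8]=[CH:1]/[N-:5][N+:6]#[C:7]C1CC1>>C[C@@H:8]1[CH:1]=[N:5][N:6]=[C:7]1C1CC1`.

As drawn, from left to right, this step is a 1,5-electrocyclisation of an N-vinyl nitrile imine.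

Reading the two sides against each other: C7-C8 forms, and it is the one new bond in the drawing. C1-C8 drops to a single bond. N5-C1 rises to a double bond, and N6-C7 drops from a triple to a double bond. The right-hand structure carries no formal charges, and it has a five-membered ring that holds two adjacent nitrogens. The ring order there reads C8, C1, N5, N6, C7 and back to C8. The cyclopropyl group on C7 and the methyl group on C8 end up on neighbouring ring atoms. The methyl-bearing ring carbon is a stereocentre, drawn with one definite configuration.

Now the computed path takes over. What follows is electronic energy at B3LYP-D3(BJ)/def2-SVP in the gas phase, with each barrier counted from the minimum at the reactant end of the path, wherever nothing else is named. The bond orders are of Wiberg's kind, in the IAO basis.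

The atoms to look at on the climb are C7 and C8. 3% of the way along the stretch of the path in which the bonds change, the electronic energy at B3LYP-D3(BJ)/def2-SVP in the gas phase lies 13.2 kcal/mol above the minimum at the reactant end of the path; C7-C8 measures 2.69 Å (bond order 0.14).

How high does the path go? The calculation gives a barrier of 16.2 kcal/mol in electronic energy above the minimum at the reactant end of the path at B3LYP-D3(BJ)/def2-SVP in the gas phase. Beside it stands a barrier of 12.5 kcal/mol in electronic energy above the minimum at the reactant end of the path at ωB97M-V/def2-TZVP//B3LYP-D3(BJ)/def2-SVP in the gas phase.

Where does the transition state lie? The transition state comes at 30% of the stretch of the path in which the bonds change.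

And C7-C8 at that point, how long is it and what is its bond order? 30% of the way along the stretch of the path in which the bonds change, the electronic energy at B3LYP-D3(BJ)/def2-SVP in the gas phase lies 16.2 kcal/mol above the minimum at the reactant end of the path; C7-C8 measures 2.42 Å (bond order 0.31).

How far has the bond change come there, judged on its own scale? Judged by how far the bond change has come at the transition state, 25% (under 40% early, over 60% late), the transition state is early; the per cent of the stretch says where it lies on the way, which is another measure. The path has a single stage.

Where does the new bond reach its midpoint? C7-C8 is half changed at 48% of the stretch of the path in which the bonds change.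

Stay with C7 and C8 there. 48% of the way along the stretch of the path in which the bonds change, the electronic energy at B3LYP-D3(BJ)/def2-SVP in the gas phase lies 13.0 kcal/mol above the minimum at the reactant end of the path; C7-C8 measures 2.19 Å (bond order 0.54). At 48% of that stretch the path is not yet at its end: the energy there lies 49.9 kcal/mol above the minimum at the product end of the path. The computed step has a reaction energy that comes to -36.9 kcal/mol in electronic energy between the minima at the two ends of the path at B3LYP-D3(BJ)/def2-SVP in the gas phase. With the geometries unchanged, a better level, ωB97M-V/def2-TZVP, gives this step a reaction energy of -48.7 kcal/mol.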